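How high is the barrier of this step, and how long are its two changing bonds at the transition state: `c12ccc(c([C@@H]3C[C@H]3C#N)n1c(=O)cc(Cn1[c:8]([Cl:7])cc(n1)C(F)(F)F)n2)Cl.c1cc(F)cc[c:1]1[O-:3]>>C(#N)[C@H]1[C@@H](C1)c1n2c(cc(nc2ccc1Cl)Cn1[c:8]([O:3][c:1]2ccc(cc2)F)cc(n1)C(F)(F)F)=O.[Cl-:7]`?

The forecaster thought that a pyrazole would not be naturally electrophilic. In kind, the step is an attack of an anion on an aromatic carbon that bears a halogen. In the drawing, C8-O3 forms and C8-Cl7 breaks, and O3 belongs to the 4-fluorophenoxide. The forecaster reasoned that three features would help at C8: the neighbouring alkylated ring nitrogen, the trifluoromethyl group and the fused pyrimidinone. It expected negative charge on the ring to spread onto the ring nitrogens, but it judged that no nitro-like acceptor would be there to hold it.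

Next comes the height of the barrier. The forecaster judged that the para fluorine would make the phenoxide slightly less basic. It thought that the anion would give up its charge reluctantly. The forecaster assumed that in the gas phase the anion would sit strongly bound against the methylene hydrogens and the electron-poor rings. It argued that part of this binding would have to be given up to reach the carbon, and it concluded that this would raise the barrier. It expected the loss of chloride to be favourable, since chloride would be the more stable anion.

Then there are the two bonds. The forecaster expected C8-O3 in the transition state to be clearly longer than in the finished ether. It expected C8-Cl7 to be stretched, since a poorly stabilized ring should expel chloride as the oxygen arrives.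

Now let us answer your two questions in turn.

Structures and energies stem from OrbMol v2 (a neural network potential). Barriers start from the two partners' complex, as gas-phase electronic energy. For the step as a whole there is a -25.3 kcal/mol reaction energy between the two end minima, where the products stay together as one complex. Your first question has its answer in a barrier that comes to 20.9 kcal/mol. The blind guess of 20.0 kcal/mol for the barrier lay 0.9 kcal/mol too low. The barrier counts from a single conformer and arrangement of the partners, and a lower one may exist.

The new carbon-oxygen bond comes next. The optimised structures have a C8-O3 distance of 1.35 Å at the product end of the path and C8-O3 at 1.76 Å at the transition state. The guess of 1.85 Å for C8-O3 ended up 0.09 Å too long.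

Let us look at the bonding around the oxygen as well. Charges and Wiberg bond orders were taken from GFN2-xTB. The saddle point carries a bond order of 0.50 for C8-O3 at the saddle point and a bond order of 1.18 for C1-O3.

The bond to the chlorine remains. At the saddle point it has a bond order of 0.84 for C8-Cl7. For its length, the computed structures give C8-Cl7 of length 1.70 Å at the path's reactant end and C8-Cl7 at 1.82 Å at the transition state. The guess of 2.15 Å for C8-Cl7 proved 0.33 Å too long. The potential was trained to match ωB97M-V/def2-TZVPD. To agree with DFT on like steps, the energy of the saddle point was lowered by three tenths of a kcal/mol.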